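`FC(F)(F)[C:4]#[N+:3][S-:6].CO[C@H](C)[CH:5]=[O:9]`

A trifluoromethyl group sits on C4, and a carbon bearing a methoxy group and a methyl group sits next to C5, in the reaction `FC(F)(F)[C:4]#[N+:3][S-:6].CO[C@H](C)[CH:5]=[O:9]>>CO[C@H](C)[C@@H:5]1[C:4](C(F)(F)F)=[N:3][S:6][O:9]1`. The step drawn here, read from left to right, is a 1,3-dipolar cycloaddition of a nitrile sulfide to a carbonyl group. This way round is one of two ways in which these two partners could add; calculation alone does not settle which way such partners take in an experiment.

The nitrile sulfide `FC(F)(F)[C:4]#[N+:3][S-:6]` is an open chain of C4, N3 and S6: C4 is joined to N3 by a triple bond, N3 carries a formal positive charge, and the terminal S6 carries a formal negative charge. The aldehyde `CO[C@H](C)[CH:5]=[O:9]` has its carbonyl group at the end of the chain, where C5 bears one hydrogen and is joined to O9 by a double bond. C4 and S6 are the two ends of the chain that reacts, and C5 and O9 are the two ends of the carbonyl group. Two bonds form: C4-C5 joins carbon to carbon, and S6-O9 joins sulfur to oxygen. C5-O9 drops to a single bond, and C4-N3, drawn triple in the nitrile sulfide, stands double in `CO[C@H](C)[C@H:5]1[O:9][S:6][N:3]=[C:4]1C(F)(F)F`. That neutral product holds a new five-membered ring, in which C4 bears the trifluoromethyl group and C5 is a stereocentre bearing hydrogen and the methoxy-substituted carbon.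

The geometries come from B3LYP-D3(BJ)/def2-SVP; the barriers, electronic energies in the gas phase, count from the separated molecules. At B3LYP/def2-SVP this step's barrier is 13.4 kcal/mol, at B3LYP-D3(BJ)/def2-SVP 5.7 kcal/mol: a move by -7.7 kcal/mol. Over 52 steps of the class, computed alike, that change has a median of -7.7 kcal/mol; its middle eight tenths run from -9.1 kcal/mol to -6.0 kcal/mol: this step lies inside that span. Take what B3LYP/def2-SVP gives for the barrier of a next step computed alike, add the class's median, and the result estimates the B3LYP-D3(BJ)/def2-SVP barrier within an allowance of 1.7 kcal/mol: eight of ten or more of the counted steps lay inside. This step's own barriers, 13.4 kcal/mol at B3LYP/def2-SVP and 5.7 kcal/mol at B3LYP-D3(BJ)/def2-SVP, differ by 7.7 kcal/mol; counting the median in, the sum is 5.7 kcal/mol, the distance 0.0 kcal/mol: within the allowance. None of the 52 steps counted is this step.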